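`CC(C)/[CH:4]=[S+:5]/[O-:6].Fc1ccccc1[CH:8]=[CH2:2]>>CC(C)[C@@H:4]1[S:5][O:6][C@H:8](c2ccccc2F)[CH2:2]1`

`CC(C)/[CH:4]=[S+:5]/[O-:6].c1coc([CH:8]=[CH2:2])c1>>CC(C)[C@@H:4]1[S:5][O:6][C@H:8](c2ccco2)[CH2:2]1`

Each of the two reactions drawn here, read from left to right, is a 1,3-dipolar cycloaddition of a sulfine (a thiocarbonyl oxide) to an alkene.

The one change between the two structures is the group on C8, an atom that gains a bond: a benzene ring in the 2-fluorophenyl member, with fluorine on the ring carbon next to the one joined to C8, and a furan ring in the 2-furyl member, joined to C8 through the ring carbon next to its oxygen. The sulfine is the same molecule in both members. Its C4 carries a hydrogen and an isopropyl group and is double-bonded to S5, which bears a formal positive charge and is singly bonded to O6, which bears a formal negative charge. The alkene of each member has C2 as its methylene end and C8 as its substituted carbon. In both reactions two bonds form, C4-C2 and O6-C8, and C4-S5 and C2-C8 each drop to a single bond. Each product is an uncharged five-membered ring in which S5 stands between C4 and O6, and C2 stands between C4 and C8. The isopropyl group stays on C4 and the aryl or furyl ring stays on C8, with the configurations at these two carbons as drawn.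

The two barriers have one kind of zero: the separated molecules; both media are asked on one set of geometries, optimised in the gas phase; all barriers here are electronic energies from one level, B3LYP-D3(BJ)/def2-SVP; no lower barrier is named where the two lie within 1.0 kcal/mol. For the 2-fluorophenyl member the barrier in the gas phase is 3.8 kcal/mol, for the 2-furyl member it is 3.0 kcal/mol; with 0.8 kcal/mol between the two, the barriers are too close to call. In a conductor-like polarizable continuum model of toluene, the 2-fluorophenyl member has a barrier of 4.1 kcal/mol and the 2-furyl member one of 2.9 kcal/mol, a gap of 1.2 kcal/mol with the 2-furyl member as the lower. Set against the gas phase, the conductor-like model of toluene moves the 2-fluorophenyl member's barrier by +0.3 kcal/mol and the 2-furyl member's by -0.1 kcal/mol; with its sign, as the 2-furyl member's barrier less the 2-fluorophenyl member's, the gap reads -0.8 kcal/mol and then -1.2 kcal/mol: a move of 0.4 kcal/mol. With 436 pairs of 356 reactions of this class counted, a barrier's move has a median size of 1.2 kcal/mol, a gap's move one of 0.3 kcal/mol, and eight of ten gaps move by no more than 0.6 kcal/mol; of the 297 pairs whose gap is called in the gas phase, the order is kept in the conductor-like model of toluene by 272, turned round by none and too close to call for 25; the count holds this pair too. Should a further pair of this class come up, the gap in the gas phase stands for the gap in the conductor-like model of toluene, give or take 0.6 kcal/mol in eight cases of ten; the barriers themselves move at least twice as far: 1.2 kcal/mol in the median against 0.3 kcal/mol; how true the continuum model is lies outside these numbers. This pair's own move of the gap, 0.4 kcal/mol, lies within the 0.6 kcal/mol of eight in ten; the order of the two is too close to call in the gas phase and called in the conductor-like model of toluene, with the 2-furyl member the lower.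

How often such an estimate holds was counted on some computed cases of the class; for further cases it may hold less often.

The def2-SVP basis is too small for the bonds of oxidised sulfur. The gas-phase barriers are better taken from ωB97M-V/def2-TZVP, which on the same geometries gives 15.4 kcal/mol for the 2-fluorophenyl member and 13.9 kcal/mol for the 2-furyl member.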